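Two dienes differ at one terminal carbon: `[CH2:6]=[CH:4]/[CH:8]=[CH:5]/SC` carries a methylthio group on C5, and `C=C/C=C/C` carries a methyl group on that same carbon. Both meet the same partner, `N#C/[CH:2]=[CH:9]\C#N`, which has one cyano group on C2 and another on C9. The labelled reaction of the methylthio member is `CS/[CH:5]=[CH:8]/[CH:4]=[CH2:6].N#C/[CH:2]=[CH:9]\C#N>>CS[C@H:5]1[CH:8]=[CH:4][CH2:6][C@H:2](C#N)[C@@H:9]1C#N`. Two new bonds must form, C6-C2 at the unsubstituted end of the diene and C5-C9 at the substituted end, and they close a ring of six atoms. C4-C8 rises to a double bond, while C6-C4, C8-C5 and C2-C9 each drop to a single bond. C5 itself gains a bond, so the change sits directly on a reacting atom. What has to be known is whether the swap alters the barrier, and in which direction.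

What would one expect from the structures alone? The forecaster reasoned that electron density piled onto C5 should ease the bond to C9, mistaking C5 for the nucleophilic end, which in the methylthio diene is the far carbon, C6. The forecaster thought a methyl group would donate only weakly. It expected the sulfur lone pair to raise the filled orbital of the diene substantially. The forecaster judged that the size of the methylthio group would eat into this gain without cancelling it. The forecaster concluded that the methylthio member would have the lower barrier, and it judged the gap from these opposing effects.

The level is ωB97M-V/def2-TZVP//B3LYP-D3(BJ)/def2-SVP in the gas phase and the energies are given in electronic energy, unless something else is named; a barrier is counted from the separated molecules. Each member's transition state is the exo one; the endo paths are not compared here. The barrier in electronic energy above the separated molecules at ωB97M-V/def2-TZVP//B3LYP-D3(BJ)/def2-SVP in the gas phase of the methylthio member lies 1.5 kcal/mol below that of the methyl member. On the direction of the effect, the blind forecast that the methylthio member would have the lower barrier holds: the barrier in electronic energy above the separated molecules at ωB97M-V/def2-TZVP//B3LYP-D3(BJ)/def2-SVP in the gas phase for the methyl member, 16.0 kcal/mol, is higher than that for the methylthio member, 14.5 kcal/mol. The blind forecast of 3.0 kcal/mol for the gap by which the methylthio member would lie below the other, both barriers taken in electronic energy above the separated molecules at ωB97M-V/def2-TZVP//B3LYP-D3(BJ)/def2-SVP in the gas phase, came out 1.5 kcal/mol too large, which counts as a hit.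

What has to be known next is how each transition state is built, one bond at a time. The varied group stands on C5. The bond to ask about next is C5-C9. Charges are IAO charges and bond orders are Wiberg bond orders in the IAO basis, at B3LYP-D3(BJ)/def2-SVP. How long is that forming bond at each saddle point? C5-C9 at the transition state of the methyl member, 2.34 Å, is shorter than that bond at the transition state of the methylthio member, 2.45 Å. Then the other end of the diene, where C6-C2 closes: how long is it there? C6-C2 at the transition state of the methyl member, 2.17 Å, is longer than that bond at the transition state of the methylthio member, 2.05 Å.

How evenly do the two new bonds come along inside each member? C6-C2 at the transition state of the methyl member, 2.17 Å, is shorter than C5-C9, 2.34 Å, and C6-C2 at the transition state of the methylthio member, 2.05 Å, is shorter than C5-C9, 2.45 Å. On progress along the path, C6-C2 is further along than C5-C9 at the transition state of the methylthio member. And where do the two saddle points stand on the way from reactants to product? The transition state is early in both members.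

What charge sits on the atom that carries the varied group? The charge on C5 at the transition state of the methylthio member, -0.21 e, is more negative than that at the transition state of the methyl member, -0.06 e. And on C9, across the forming C5-C9 bond? The calculation assigns a charge of -0.19 e on C9 at the transition state of the methyl member and a charge of -0.21 e on C9 at the transition state of the methylthio member. Across the other new bond, the two members are about the same in the charge on C6 and the charge on C2, all at the transition state.

Where does the step end? The reaction energy in electronic energy between the separate, relaxed molecules of the two sides at ωB97M-V/def2-TZVP//B3LYP-D3(BJ)/def2-SVP in the gas phase for the methyl member, -48.5 kcal/mol, and that for the methylthio member, -48.5 kcal/mol, are about the same.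

Do the two barriers keep their order at the level of the geometry? The barrier in electronic energy above the separated molecules at B3LYP-D3(BJ)/def2-SVP in the gas phase for the methylthio member, 7.6 kcal/mol, is lower than that for the methyl member, 10.1 kcal/mol.

Does the C6-C2 distance at the transition state go along with the barrier?

In this pair the lower barrier in electronic energy above the separated molecules at ωB97M-V/def2-TZVP//B3LYP-D3(BJ)/def2-SVP in the gas phase goes with the shorter C6-C2 distance at the transition state.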